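The question is how high the barrier of `c1coc([C:2](=[O:7])[CH2:3][B:1]2OCCCO2)c1>>c1coc([C:2]([O:7][B:1]2OCCCO2)=[CH2:3])c1` stands and what its transition state looks like.

The forecaster reasoned from the two structures that boron would trade its bond to carbon for a stronger bond to oxygen. As drawn, from left to right, this step is a 1,3-shift of boron from carbon to oxygen in an alpha-boryl ketone. In the reactant, B1 stands in a six-membered ring with two oxygens and is bonded to the methylene carbon C3. C3 is joined to the carbonyl carbon C2, which also bears a furan ring. In the product, B1 stands on O7. B1-O7 forms and B1-C3 breaks, while C3-C2 rises to a double bond and C2-O7 drops to a single bond.

The forecaster pictured a transition state with a ring through B1, C3, C2 and O7. It expected the product to gain from the stronger bond and from conjugation of the new enolate with the furan ring. The forecaster argued that so downhill a step would pull the transition state toward the reactant side. The forecaster reasoned that the closed ring would still force both partial bonds to be substantially made and broken at the saddle. It concluded that the transition state would be central. The two ring oxygens on boron should donate into its empty orbital and weaken its Lewis acidity, which should raise the barrier. The furyl group might help slightly by stabilising the developing enolate. The forecaster weighed these two effects to reach a figure for the barrier. It expected B1-C3 to be clearly stretched at the saddle. The forecaster reasoned that the closed ring would leave the forming bond B1-O7 with a long reach there.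

Now the calculation, starting with the geometry of the bond that breaks. The path opens with a B1-C3 distance of 1.58 Å at the reactant end of the path and reaches a B1-C3 distance of 1.88 Å at the transition state. The forecast of 1.95 Å for B1-C3 turned out 0.07 Å too long, which counts as a hit.

The bond that forms is the other distance to settle. The optimised saddle point holds a B1-O7 distance of 1.57 Å. The forecast of 1.75 Å for B1-O7 turned out 0.18 Å too long. The path closes with a B1-O7 distance of 1.37 Å at the product end of the path.

The electronic side of the shift needs its own terms. Bond orders are Wiberg bond orders in the IAO basis and charges are IAO charges, at B3LYP-D3(BJ)/def2-SVP. Charges on the reacting atoms come next, each beside the same atom's starting value. The path has B1 with a charge of 0.49 e at the reactant end of the path and then B1 with a charge of 0.55 e at the transition state. For the oxygen it has O7 with a charge of -0.42 e at the reactant end of the path and then O7 with a charge of -0.39 e at the transition state. For the methylene carbon it has C3 with a charge of -0.45 e at the reactant end of the path and then C3 with a charge of -0.46 e at the transition state.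

The bonds themselves can now be taken up at the saddle point. The two that form and break stand as B1-O7 with a bond order of 0.65 and B1-C3 with a bond order of 0.51. The chain from C3 through C2 to O7 shows C3-C2 with a bond order of 1.28 and C2-O7 with a bond order of 1.28. In terms of progress, B1-O7 stands at 61% of its change in bond order, and B1-C3 stands at 45% of its change in bond order. At the transition state, B1-C3 is less advanced than B1-O7. On average the two forming and breaking bonds stand at 53% of their change in bond order at the transition state, with a synchronicity of 0.85 at the transition state. The path has a single stage. As to where the saddle point lies, the blind forecast that the transition state would be central holds: the saddle point is central.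

That leaves the energy of the step. Energies are given in electronic energy at ωB97M-V/def2-TZVP//B3LYP-D3(BJ)/def2-SVP in the gas phase and a barrier is counted from the reactant at its lowest located minimum, unless something else is named. The balance of the whole step comes out as a reaction energy of -8.4 kcal/mol at ωB97M-V/def2-TZVP//B3LYP-D3(BJ)/def2-SVP in the gas phase, in electronic energy, between the reactant and the product, each at its lowest located minimum. The calculation assigns the shift a barrier of 27.3 kcal/mol at ωB97M-V/def2-TZVP//B3LYP-D3(BJ)/def2-SVP in the gas phase, in electronic energy, above the reactant at its lowest located minimum. The blind forecast of 22.0 kcal/mol for the barrier in electronic energy above the reactant at its lowest located minimum at ωB97M-V/def2-TZVP//B3LYP-D3(BJ)/def2-SVP in the gas phase turned out 5.3 kcal/mol too low.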